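`Clc1cccc(C[C:1]#[CH:5])c1.C[BH:3]C`

The bonds to be made are C1-B3 and C5-H3, and the bond to be broken is B3-H3, in the step `Clc1cccc(C[C:1]#[CH:5])c1.C[BH:3]C>>C[B:3](C)[C:1](Cc1cccc(Cl)c1)=[CH2:5]`. The step drawn here, read from left to right, is a hydroboration of an alkyne by a free monomeric borane, boron and hydrogen adding to one side over four centres. In the alkyne, C1 is the inner carbon, joined to the methylene group that links it to the chlorophenyl ring, and C5 is the terminal carbon, which bears one hydrogen. B3 has three neighbours on the left of the arrow: two methyl carbons and H3. On the right it again has three: the same two methyl carbons and C1. C5 bears two hydrogens on the right, and one of them is the former H3. B3 and H3 thus end on the neighbouring carbons C1 and C5, boron on the inner carbon and hydrogen on the terminal one. C1-C5 is drawn as a triple bond on the left and as a double bond on the right. The methylene group keeps its place on C1, and the chlorine keeps its place on the ring.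

The drawing leaves three matters open: where on the path the highest point lies, how far the bonds have come there, and whether they change together or one after the other. The account that follows is confined to this single step and this one alkyne, and it takes the path from the reactant end onward. Two conventions apply throughout. The level is B3LYP-D3(BJ)/def2-SVP in the gas phase, the energies are given in electronic energy and a barrier is counted from the complex of the two partners, unless something else is named. By bond order is meant the Wiberg bond order in the IAO basis, by charge the IAO charge.

The atoms to look at are C1, B3 and C5. 26% of the way along the stretch of the path in which the bonds change, the electronic energy at B3LYP-D3(BJ)/def2-SVP in the gas phase lies 4.8 kcal/mol above the complex of the two partners; C1-B3 measures 2.01 Å (bond order 0.33), C5-H3 measures 2.12 Å (0.04), B3-H3 measures 1.23 Å (0.88).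

Where does the transition state lie? The transition state is reached at 42% of the stretch of the path in which the bonds change. How high is that point? The calculation gives a 5.6 kcal/mol barrier at B3LYP-D3(BJ)/def2-SVP in the gas phase, in electronic energy, above the complex of the two partners, set beside a 6.3 kcal/mol barrier at ωB97M-V/def2-TZVP//B3LYP-D3(BJ)/def2-SVP in the gas phase, in electronic energy, above the complex of the two partners. How far have the three bonds come there? Early or late is judged here by the bond orders: on average the three forming and breaking bonds have come 28% of their way at the transition state (early under 40%, late over 60%), which makes it early; the place on the way, in per cent of the stretch, is a second measure. Which of the two new bonds has come further at that point? C1-B3 is further along than C5-H3 at the transition state.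

Do the two new bonds change together or one after the other? Along the path C5-H3 lags behind C1-B3. On the path itself, C1-B3 is half changed at 44% of the stretch of the path in which the bonds change, and C5-H3 is half changed at 60% of that stretch. At boron, B3-H3 is half changed at 57% of that stretch. The path has a single stage.

The bonds to look at next are C5-H3 and B3-H3, with H3 as the atom shared between them. 98% of the way along the stretch of the path in which the bonds change, the electronic energy at B3LYP-D3(BJ)/def2-SVP in the gas phase lies 29.8 kcal/mol below the complex of the two partners; C1-B3 measures 1.55 Å (bond order 0.94), C5-H3 measures 1.11 Å (0.92), B3-H3 measures 2.16 Å (0.03). The point at 98% of that stretch is not the path's end: its energy stands 17.9 kcal/mol above the minimum at the product end of the path. The calculation gives a reaction energy of -47.7 kcal/mol at B3LYP-D3(BJ)/def2-SVP in the gas phase, in electronic energy, between the minima at the two ends of the path.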